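Two new bonds have to be made in `FC(F)(F)[C:1]#[N+:2][O-:6].CC(=O)[C:4]#[CH:9]>>CC(=O)[c:4]1[c:1](C(F)(F)F)[n:2][o:6][cH:9]1`: C1-C4 and O6-C9. C1 is the carbon that carries the trifluoromethyl group, and it is triply bonded to N2, which in turn holds O6. C4 and C9 are the two ends of the alkyne: C4 carries the acetyl group and C9 its one hydrogen. With C1 joined to C4 and O6 joined to C9, the atoms C1, N2, O6, C9 and C4 make up a ring of five.

The step drawn here, read from left to right, is a 1,3-dipolar cycloaddition of a nitrile oxide to an alkyne.

Before planning anything around this step, I want one number for its barrier, and that is where the trouble starts. Which kind of energy is meant when somebody quotes it? From which starting point is it counted? How far apart do the choices lie?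

For a start, the setting, unless another is named: electronic energy, ωB97M-V/def2-TZVP//B3LYP-D3(BJ)/def2-SVP, the gas phase, with a barrier measured from the separated molecules. On that footing the transition state sits at a barrier of 11.2 kcal/mol above the separated molecules, in electronic energy at ωB97M-V/def2-TZVP//B3LYP-D3(BJ)/def2-SVP in the gas phase.

Now for the walk from that bare energy through the other terms. Zero-point energy is the vibrational energy that a molecule keeps even at absolute zero. With that term in the count, the calculation has a barrier of 11.7 kcal/mol above the separated molecules, in electronic energy with zero-point energy at ωB97M-V/def2-TZVP//B3LYP-D3(BJ)/def2-SVP in the gas phase. Enthalpy is the next stop, and there the transition state stands at a barrier of 11.3 kcal/mol above the separated molecules, in enthalpy at ωB97M-V/def2-TZVP//B3LYP-D3(BJ)/def2-SVP in the gas phase.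

Free energy comes next, with the vibrations treated in the plain harmonic way, and the computed figure is a barrier of 24.7 kcal/mol above the separated molecules, in free energy (harmonic, 1 atm) at ωB97M-V/def2-TZVP//B3LYP-D3(BJ)/def2-SVP in the gas phase. At B3LYP-D3(BJ)/def2-SVP in the gas phase, free energy (harmonic, 1 atm) in place of electronic energy raises the barrier, counted from the separated molecules, by 13.5 kcal/mol. The soft vibrations can be handled differently, and that treatment brings a barrier of 25.1 kcal/mol above the separated molecules, in free energy (low modes after Grimme, 1 atm) at ωB97M-V/def2-TZVP//B3LYP-D3(BJ)/def2-SVP in the gas phase. The last switch is the standard state. Under the harmonic treatment, that switch gives a barrier of 22.8 kcal/mol above the separated molecules, in free energy (harmonic, 1 M) at ωB97M-V/def2-TZVP//B3LYP-D3(BJ)/def2-SVP in the gas phase. Under the low-mode treatment, it gives a barrier of 23.2 kcal/mol above the separated molecules, in free energy (low modes after Grimme, 1 M) at ωB97M-V/def2-TZVP//B3LYP-D3(BJ)/def2-SVP in the gas phase.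

All of those figures start from the separated molecules. The two partners can also settle into a complex, and that minimum is a starting point of its own. From there the calculation has a barrier of 16.3 kcal/mol above the complex of the two partners, in electronic energy at ωB97M-V/def2-TZVP//B3LYP-D3(BJ)/def2-SVP in the gas phase. The free-energy count from the complex stands at a barrier of 17.7 kcal/mol above the complex of the two partners, in free energy (low modes after Grimme, 1 M) at ωB97M-V/def2-TZVP//B3LYP-D3(BJ)/def2-SVP in the gas phase.

The method used for the geometries keeps its own count of the gap between those two zeros. Counted from the complex of the two partners the barrier in electronic energy at B3LYP-D3(BJ)/def2-SVP in the gas phase is 6.9 kcal/mol higher than counted from the separated molecules. The depth of the complex is no sharp number here: in a double-zeta basis close partners borrow each other's basis functions, and that lowers both the complex and the transition state by a few kcal/mol against the separated molecules.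

Where does the step lead? It leads to the closed ring of the product. The path ends with a -81.1 kcal/mol reaction energy between the minima at the two ends of the path, in electronic energy at B3LYP-D3(BJ)/def2-SVP in the gas phase. The same path also has a -86.6 kcal/mol reaction energy between the minima at the two ends of the path, in electronic energy at ωB97M-V/def2-TZVP//B3LYP-D3(BJ)/def2-SVP in the gas phase.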